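Three bonds are at stake in `Clc1ccc([C:2](c2ccc(Cl)cc2)=[O+:6][O-:3])cc1.[NH3:8]>>Clc1ccc([C:2](c2ccc(Cl)cc2)([O:6][OH:3])[NH2:8])cc1`: C2-N8 and O3-H8 form, and N8-H8 breaks. As drawn, from left to right, this step is an addition of an N-H bond across a carbonyl oxide. Partner A is `[O-:3][O+:6]=[C:2](c1ccc(Cl)cc1)c1ccc(Cl)cc1`, which bears C2, O3 and O6, and partner B is `[NH3:8]`, which bears N8 and H8.

C2 carries two chlorophenyl rings and stands doubly bonded to O6, which bears the formal positive charge; O3, at the end of the chain, bears the formal negative charge. In the product C2-O6 drops to a single bond, and C2 holds the two rings, the nitrogen and O6, while H8 has moved from the nitrogen to O3.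

Three things have to be known here: which partner gives electrons, how far each bond has come at the saddle point, and whether the path pauses on the way.

Start with the electrons. Which pair of frontier orbitals lies closer? The gap from the HOMO of partner A to the LUMO of partner B at B3LYP-D3(BJ)/def2-SVP, 7.5 eV, is larger than the gap from the HOMO of partner B to the LUMO of partner A at B3LYP-D3(BJ)/def2-SVP, 4.0 eV. And how much charge actually crosses? By bond order is meant the Wiberg bond order in the IAO basis, by charge the IAO charge, at B3LYP-D3(BJ)/def2-SVP. Partner B has given up 0.24 e of charge at the transition state. The atom to check is N8, with N8 with a charge of -0.72 e at the reactant end of the path against N8 with a charge of -0.55 e at the transition state.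

Now the geometry: how long are the three bonds at the saddle point? The optimised structure has lengths of 1.99 Å for C2-N8 and 1.66 Å for O3-H8 and 1.07 Å for N8-H8.

How far has each bond travelled? C2-N8 has covered 41% of the way to its product bond order, and O3-H8 has covered 16% of the way to its product bond order. N8-H8 has covered 18% of the way to its product bond order. Do the two bonds to H8 move independently? Along the path O3-H8 and N8-H8 change together. And the carbon-nitrogen bond against the new bond to oxygen? C2-N8 is further along than O3-H8 at the transition state.

Where between reactant and product does this saddle point lie? The three forming and breaking bonds have made 25% of their change in bond order on average at the transition state, and the transition state is early. Is there a pause on the way? The path has a single stage.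

Only now does the height deserve a question. How high is the climb? Energies are given in electronic energy at ωB97M-V/def2-TZVP//B3LYP-D3(BJ)/def2-SVP in the gas phase and a barrier is counted from the complex of the two partners, unless something else is named. For this step the calculation gives a barrier that comes to 6.7 kcal/mol in electronic energy above the complex of the two partners at ωB97M-V/def2-TZVP//B3LYP-D3(BJ)/def2-SVP in the gas phase. Where does the step end? The path closes with a -31.7 kcal/mol reaction energy in electronic energy between the minima at the two ends of the path at ωB97M-V/def2-TZVP//B3LYP-D3(BJ)/def2-SVP in the gas phase.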